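`CC(=O)[CH:9]=[N+:2]=[N-:6].C[C:1]#[C:4]Br`

As drawn, an acetyl group and a hydrogen sit on C9, a methyl group on C1 and a bromine atom on C4: `CC(=O)[CH:9]=[N+:2]=[N-:6].C[C:1]#[C:4]Br>>CC(=O)[C@@H:9]1[N:2]=[N:6][C:1](C)=[C:4]1Br`.

As drawn, from left to right, this step is a 1,3-dipolar cycloaddition of a diazo compound to an alkyne.

What is each molecule? The left-hand molecule is a diazo compound built on the chain C9, N2, N6, with a double bond from C9 to N2 and a double bond from N2 to N6. N2 carries the formal positive charge and N6, the end of the chain, the formal negative charge. The carbonyl carbon of the acetyl group is bonded directly to C9, so the carbon-oxygen double bond stands next to a reacting atom. The right-hand molecule is an alkyne: C1 and C4 share a triple bond, and neither carbon bears a hydrogen.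

Which new bonds join the two molecules? Two bonds form. C9-C4 closes between the diazo carbon and the alkyne carbon that bears bromine. N6-C1 closes between the end nitrogen and the alkyne carbon that bears the methyl group.

What happens to the bonds already there? C9-N2 drops to a single bond. C4-C1 goes from the triple bond as drawn to a double bond. No bond breaks as drawn.

What is new in the product? It holds a new ring of five atoms, running C9, N2, N6, C1, C4. C9 now bears four single bonds, to hydrogen, the acetyl group, N2 and C4, and is a stereocentre. N2 and N6 carry no formal charge.

Gas phase, electronic energies, barriers from the separated molecules; the geometries come from B3LYP-D3(BJ)/def2-SVP.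

Between B3LYP-D3(BJ)/def2-SVP and B3LYP-D3(BJ)/def2-TZVP this step's barrier moves by +2.5 kcal/mol: from 16.8 kcal/mol to 19.3 kcal/mol.

The class's own record, 226 steps computed alike: a median move of +2.8 kcal/mol, eight of ten from +1.8 kcal/mol to +4.6 kcal/mol: this step lies inside that span.

Add the class's median to a barrier at B3LYP-D3(BJ)/def2-SVP: in eight of ten or more of these steps the sum lay within 1.8 kcal/mol of the barrier at B3LYP-D3(BJ)/def2-TZVP; on a next step of the class allow for as much.

Held against this step: the sum, 19.6 kcal/mol, lies 0.3 kcal/mol from the barrier at B3LYP-D3(BJ)/def2-TZVP, 19.3 kcal/mol: inside the allowance.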